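A student asks: in this reaction, which bonds change, and how high is the barrier?

Good question; let us begin with the drawing and take it slowly: `CC/[CH:3]=[N+:6](/C)[CH2-:9].c1cc([C:2]#[CH:4])ccn1>>CC[C@H:3]1[N:6](C)[CH2:9][C:2](c2ccncc2)=[CH:4]1`. On the left, C3 carries an ethyl group and one hydrogen, and a double bond joins it to N6. N6 bears a methyl group and a formal positive charge. Its other neighbour is C9, a methylene end with a formal negative charge. The atoms C3, N6 and C9 thus form one chain in the first partner, with charges of opposite sign on N6 and C9. In the second partner, C2 and C4 share a triple bond. C2 carries a pyridine ring, joined through the ring carbon opposite the ring nitrogen, and C4 carries one hydrogen.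

Now compare the two sides of the arrow. Two bonds form, C3-C4 and C9-C2, and they tie the ends of the chain to the two carbons of the triple bond. C3-N6 drops to a single bond. C4-C2 is drawn triple on the left and double on the right. The product as drawn holds a five-membered ring, and its formal charges are gone. The ethyl group stays on C3, the methyl group on N6 and the pyridine ring on C2.

The step drawn here, read from left to right, is a 1,3-dipolar cycloaddition of an azomethine ylide to an alkyne.

Two conventions are needed for what comes next. What follows is electronic energy at B3LYP-D3(BJ)/def2-SVP in the gas phase, with each barrier counted from the complex of the two partners, wherever nothing else is named. Also, by bond order is meant the Wiberg bond order in the IAO basis.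

Where does the transition state lie? The transition state comes at 16% of the stretch of the path in which the bonds change. With an eye on C3-C4 and C9-C2, at 16% of the stretch of the path in which the bonds change, the electronic energy at B3LYP-D3(BJ)/def2-SVP in the gas phase is 1.4 kcal/mol above the complex of the two partners, with C3-C4 at 2.44 Å (bond order 0.21), C9-C2 at 2.71 Å (0.13).

How high is the barrier? The climb comes out as a 1.4 kcal/mol barrier at B3LYP-D3(BJ)/def2-SVP in the gas phase, in electronic energy, above the complex of the two partners. Beside it stands a 3.0 kcal/mol barrier at ωB97M-V/def2-TZVP//B3LYP-D3(BJ)/def2-SVP in the gas phase, in electronic energy, above the complex of the two partners.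

And how far have the bond changes come at the transition state? Judged by how far the bond changes have come at the transition state, 13% on average (under 40% early, over 60% late), the transition state is early; the per cent of the stretch says where it lies on the way, which is another measure.

The path has a single stage. Do C3-C4 and C9-C2 change together, or one after the other? Along the path C9-C2 lags behind C3-C4. In numbers, C3-C4 is half changed at 40% of the stretch of the path in which the bonds change, and C9-C2 is half changed at 57% of that stretch.

Returning to C3-C4 and C9-C2, at 52% of the stretch of the path in which the bonds change, the electronic energy at B3LYP-D3(BJ)/def2-SVP in the gas phase is 12.2 kcal/mol below the complex of the two partners, with C3-C4 at 1.91 Å (bond order 0.71), C9-C2 at 2.29 Å (0.46).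

From the point at 52% of that stretch the energy has 66.9 kcal/mol yet to fall to the minimum at the product end of the path. For the step as a whole, the calculation gives a -79.1 kcal/mol reaction energy at B3LYP-D3(BJ)/def2-SVP in the gas phase, in electronic energy, between the minima at the two ends of the path.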